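The forecaster could see the drawn structures, the list of bonds that change, the level and the medium; it could see no number of the calculation. The reactant `C=C(C[CH:6]([OH:5])[CH3:3])[C:7](=O)[OH:2]` carries on C6 a hydroxyl group, O5 with H5, and the methyl carbon C3. The carboxylic acid group is built on C7 and has O2 as its hydroxyl oxygen. The products are `C=C(C[CH:6]=[O:5])[C:7](=O)[CH3:3]` and water, `[OH2:2]`. Between the drawn structures C3-C7 forms and O2-H5 forms, while C6-C3 breaks, O5-H5 breaks and C7-O2 breaks. In the product C6 is an aldehyde carbon and C7 bears the methyl group. The reacting atoms C3, C6, O5, H5, O2 and C7 form a ring of six atoms at the transition state.

The forecaster reasoned that a methyl group should migrate poorly in a thermal, closed-shell transfer, because its carbon would have to be pentacoordinate with two long partial bonds. It reasoned that no lone pair and no pi system would stabilise that arrangement. The forecaster argued that the hydroxyl oxygen would have to leave C7 helped only by a proton that is itself being handed over from O5. The forecaster judged that the alkene and the carbonyl group would offer the methyl group no help. Since five bonds change at once, a very high barrier was expected. The methyl transfer was expected to be roughly symmetric, with the methyl carbon about equally distant from its two carbon partners. The proton was expected to sit roughly equally distant from the two oxygens. The forecaster reasoned that bond making and bond breaking would be balanced and that the product would not be strongly stabilised, so it expected a central transition state.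

In geometry, the calculation gives 1.98 Å for C3-C7 and 1.35 Å for O2-H5 and 2.41 Å for C6-C3 and 1.10 Å for O5-H5 and 1.59 Å for C7-O2 at the transition state. The methyl transfer is thus less symmetric than the forecaster expected, with C3 closer to C7 than to C6. For what follows, by bond order is meant the Wiberg bond order in the IAO basis, by charge the IAO charge, at B3LYP-D3(BJ)/def2-SVP on the data set's geometries. The methyl carbon has a C3-C7 bond order of 0.51 at the transition state and a C6-C3 bond order of 0.28. On the shares of change at the methyl carbon: C3-C7 has made 51% of its change in bond order, and C6-C3 has made 72% of its change in bond order. On the two bonds to the proton: at the transition state, O5-H5 and O2-H5 are about equally far along. Over all five bonds, the several forming and breaking bonds have made 45% of their change in bond order on average at the transition state, and the calculation gives a synchronicity of 0.82 at the transition state.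

The energies need a convention: barriers are counted from the reactant as the data set optimised it on its own; unless something else is named they are given in electronic energy, in the gas phase, at B3LYP-D3/TZVP. The energies are the RGD1 data set's own, at B3LYP-D3/TZVP; the set assigned the saddle point to this reaction with a trained classifier and reports no path followed from it at a DFT level; bond orders and charges are ours, at B3LYP-D3(BJ)/def2-SVP on the data set's geometries. The calculation gives a barrier of 89.7 kcal/mol in electronic energy at B3LYP-D3/TZVP in the gas phase (above the reactant as the data set optimised it on its own). Between the two sides it gives a 22.9 kcal/mol reaction energy in electronic energy at B3LYP-D3/TZVP in the gas phase (between the molecules of the two sides, each as the data set optimised it on its own). For the back reaction it gives a reverse barrier in electronic energy at B3LYP-D3/TZVP in the gas phase (above the separate products, each as the data set optimised it on its own) that comes to 66.8 kcal/mol.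

On the barrier: the blind forecast of 72.0 kcal/mol for the barrier in electronic energy at B3LYP-D3/TZVP in the gas phase (above the reactant as the data set optimised it on its own) came out 17.7 kcal/mol too low. On the new carbon-carbon bond: the blind forecast of 2.15 Å for C3-C7 at the transition state came out 0.17 Å too long. On the new bond to the proton: the forecast of 1.25 Å for O2-H5 came out 0.10 Å too short, which counts as a hit. On the position of the saddle point: the blind forecast that the transition state would be central holds: the transition state is central.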